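`[c:1]1([Cl:4])c(OCc2cnc(cc2)Cl)cc(OC[C@@H]2N(C)CCC2)cn1.c1cn[n-:8]c1`

At the transition state of this step, how much of C1-Cl4 remains beside the new bond from C1 to N8? Let us put the reaction on the board: `[c:1]1([Cl:4])c(OCc2cnc(cc2)Cl)cc(OC[C@@H]2N(C)CCC2)cn1.c1cn[n-:8]c1>>[C@@H]1(CCCN1C)COc1cn[c:1](c(c1)OCc1cnc(Cl)cc1)-[n:8]1cccn1.[Cl-:4]`.

In kind, the step is an attack of an anionic nucleophile on an aromatic carbon that bears a halogen.

We read the drawing slowly. C1-N8 forms and C1-Cl4 breaks; those are the only two bonds on our list. In the substrate, C1 is a carbon of a pyridine ring. One neighbour of C1 is the ring nitrogen. The other is a ring carbon bearing an oxygen, and that oxygen is joined through a methylene group to a second pyridine ring with its own chlorine. Elsewhere on the first ring, another ether oxygen is joined through a methylene group to a pyrrolidine ring with a methyl group on its nitrogen. The pyrazolide is a five-membered ring with two adjacent nitrogens. N8 carries the formal negative charge.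

What do the two reacting bonds look like, picture by picture? The substrate has a C1-Cl4 separation of 1.74 Å at the path's start. The saddle point shows 1.82 Å for C1-N8 and 1.81 Å for C1-Cl4 at the saddle. The product has C1-N8 measuring 1.42 Å at the product end.

We want a second measure, and here charges and Wiberg bond orders are those of GFN2-xTB. The transition state has a C1-N8 bond order of 0.51 at the saddle point beside a C1-Cl4 bond order of 0.89.

Which partner gives electrons? The pyrazolide has given up charge at the transition state, and the substrate has taken up charge at the saddle point.

How large is the barrier, and where does the step finish? Let us turn to the energy, and energies are gas-phase electronic energy, measured from the partners' complex, unless noted. The origin of the structures and energies is OrbMol v2, which is a neural network potential. The calculation gives this step a barrier of 28.8 kcal/mol. On the product side we have a reaction energy that comes to -16.8 kcal/mol between the two end minima, with the products together as one complex. The path was traced from a single initial conformer. The potential aims to copy ωB97M-V/def2-TZVPD. The energy of the saddle point was lowered by three tenths of a kcal/mol, to agree with DFT on like steps.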